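Start with the groups on and beside the reacting atoms, straight off the drawing: `C[C@@]1(c2ccc(F)cc2)C[C@@H:6]2[CH:8]=[CH:3][C@H:1]1[C:9](=O)[O:5]2>>O=[C:9]=[O:5].C[C@@]1(c2ccc(F)cc2)C[CH:6]=[CH:8][CH:3]=[CH:1]1`. The step drawn here, read from left to right, is a retro-Diels-Alder loss of carbon dioxide from the bicyclic adduct of a 2-pyrone and an alkene.

The reactant is a bridged bicyclic lactone with C1 and C6 as its bridgeheads, each carrying one hydrogen. C1 is bonded to C3, to the carbonyl carbon C9 and to a quaternary carbon bearing a methyl group and a para-fluorophenyl group. C6 is bonded to C8, to the lactone oxygen O5 and to a methylene group, and that methylene links back to the quaternary carbon. Three two-atom bridges therefore span the bridgeheads: the alkene pair C3 and C8, the lactone pair C9 and O5, and the saturated pair of methylene and quaternary carbon. Each of the three rings of the skeleton has six members.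

Note for later, reading left to right: two bonds break, C1-C9 and C6-O5. That frees C9 with its carbonyl oxygen and O5 as carbon dioxide, where O5-C9 rises to a double bond. The carbocycle left behind is a conjugated cyclohexadiene: C1-C3 and C8-C6 each rise to a double bond, and C3-C8 drops to a single bond. C1 and C6 are now alkene carbons, each still bearing its one hydrogen.

Counted from the reactant at its lowest located minimum: electronic energies, gas phase, geometries from B3LYP-D3(BJ)/def2-SVP throughout. This step's barrier is 31.6 kcal/mol at B3LYP-D3(BJ)/def2-SVP and 38.5 kcal/mol at ωB97M-V/def2-TZVP: it moves by +6.9 kcal/mol. Of its class 244 steps are computed alike: for them that move has a median of +6.9 kcal/mol, and eight of ten lie between +6.3 kcal/mol and +7.3 kcal/mol: this step lies inside that span. The barrier at ωB97M-V/def2-TZVP of a next step computed alike is estimated by its barrier at B3LYP-D3(BJ)/def2-SVP with the class's median added, give or take 0.6 kcal/mol: the sum lay that near in eight of ten or more of the steps counted. With nothing added this step's barriers at B3LYP-D3(BJ)/def2-SVP and at ωB97M-V/def2-TZVP lie 6.9 kcal/mol apart; the class's median added gives a sum of 38.5 kcal/mol, 0.0 kcal/mol away: within the allowance. This step is one of the 244 steps counted.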